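`CC(=O)N(C)c1ccc[c:4]([N:1]=[N+:8]=[N-:2])[n:9]1>>CC(=O)N(C)c1ccc[c:4]2[n:1][n:8][n:2][n:9]12`

`c1cc(-c2ccoc2)[n:9][c:4]([N:1]=[N+:8]=[N-:2])c1>>c1cc(-c2ccoc2)[n:9]2[n:2][n:8][n:1][c:4]2c1`

Read from left to right, both reactions drawn here are of one class: each is an azide-tetrazole ring closure.

The two starting materials differ in one substituent: the acetyl(methyl)amino member carries an amide nitrogen bearing an acetyl and a methyl group, and the 3-furyl member carries a furan ring bonded through one of its carbons. Apart from that group, the two drawings are identical. Each molecule is a pyridine with substituents on both carbons flanking the ring nitrogen N9. C4 holds the azide, a chain of three nitrogens: N1 on the ring, N8 formally positive in the middle, and N2 formally negative at the end. The other flanking carbon, unlabelled in the drawing, holds the varied group. For a synthetic chemist, the bond to look for is the new one: in both reactions N9-N2 forms, closing the chain back onto the ring nitrogen, and no bond breaks as drawn. In the same step C4-N1 rises to a double bond. The varied group sits next to N9, an atom that gains a bond, and none of its own bonds change. The products are bicyclic tetrazoles: a five-membered ring of four nitrogens and one carbon shares one bond with the original six-membered ring, and neither product carries a formal charge as drawn.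

No lower barrier is named where the two lie within 1.0 kcal/mol; electronic energy and the level B3LYP-D3(BJ)/def2-SVP hold for every barrier here; the energies in both media rest on the geometries optimised in the gas phase; a barrier means, for both members, the height above the reactant at its lowest located minimum.

For the acetyl(methyl)amino member the barrier in the gas phase is 22.8 kcal/mol, for the 3-furyl member it is 19.6 kcal/mol: the 3-furyl member has the lower one, by 3.2 kcal/mol.

The barriers in a conductor-like polarizable continuum model of acetonitrile are 20.8 kcal/mol for the acetyl(methyl)amino member and 18.7 kcal/mol for the 3-furyl member; the 3-furyl member's is the lower by 2.1 kcal/mol.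

With the change of medium the acetyl(methyl)amino member's barrier moves by -2.0 kcal/mol and the 3-furyl member's by -0.9 kcal/mol; taken as the 3-furyl member's barrier less the acetyl(methyl)amino member's, the gap is -3.2 kcal/mol in the gas phase and -2.1 kcal/mol in the conductor-like model of acetonitrile, a move of 1.1 kcal/mol.

Across 424 counted pairs of 368 reactions in this class, the median size of a barrier's move is 1.0 kcal/mol, that of a gap's move 0.3 kcal/mol; 0.5 kcal/mol or less holds for eight of ten gaps; where the gap is called in the gas phase, in 82 pairs, the order holds in the conductor-like model of acetonitrile in 59, turns in none and is too close to call in 23; this pair is among those counted.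

For a further pair of this class, the gap in the conductor-like model of acetonitrile is usually found within 0.5 kcal/mol of the gap in the gas phase; the barriers themselves move at least twice as far: 1.0 kcal/mol in the median against 0.3 kcal/mol; these numbers leave aside how near the continuum model comes to the truth.

This pair's own move of the gap, 1.1 kcal/mol, lies beyond the 0.5 kcal/mol of eight in ten; the pair's order holds: the 3-furyl member has the lower barrier in the gas phase and in the conductor-like model of acetonitrile.

How often such an estimate holds was counted on some computed cases of the class; for further cases it may hold less often.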